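`C[C:8]1=[CH:7][CH:6]=[CH:1]C1.N#C/[CH:3]=[CH:9]\C#N`

Let us draw the ring of six reacting atoms on the board and go round it: C8, C7, C6, C1, C9, C3, and back to C8. Four of them come from the diene `C[C:8]1=[CH:7][CH:6]=[CH:1]C1`, where C8 bears the methyl group and the ring of five carbons holds its two double bonds next to each other. The other two, C3 and C9, are the alkene carbons of `N#C/C=C\C#N`, and each of them carries a cyano group. With labels, the whole step is `C[C:8]1=[CH:7][CH:6]=[CH:1]C1.N#C/[CH:3]=[CH:9]\C#N>>C[C@:8]12C[C@H:1]([CH:6]=[CH:7]1)[C@@H:9](C#N)[C@H:3]2C#N`.

Reading the arrows off the drawing, C8-C3 forms and C1-C9 forms. C8-C7 drops to a single bond, C6-C1 drops to a single bond, and C3-C9 drops to a single bond. C7-C6 rises to a double bond. The product `C[C@@]12C=C[C@@H](C1)[C@@H](C#N)[C@H]2C#N` is a bicycle with the methylene group as its bridge, and the saddle point we are discussing is the exo one.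

Now the question we came for. How high is the barrier of this step? And does one saddle point give one number, or several?

We need a convention before we write anything down: energies are given in electronic energy at ωB97M-V/def2-TZVP//B3LYP-D3(BJ)/def2-SVP in the gas phase, unless something else is named, and a barrier is counted from the separated molecules. For this exo approach the calculation gives a barrier in electronic energy above the separated molecules at ωB97M-V/def2-TZVP//B3LYP-D3(BJ)/def2-SVP in the gas phase that comes to 8.8 kcal/mol.

What happens when we keep the geometries and change only the level? Side by side, with the saddle point and the minima on both sides kept as optimised at B3LYP-D3(BJ)/def2-SVP, the barrier in electronic energy above the separated molecules in the gas phase comes to 4.1 kcal/mol at B3LYP-D3(BJ)/def2-SVP, 3.2 kcal/mol at B3LYP-D3(BJ)/6-31G(d), 11.0 kcal/mol at ωB97X-D/def2-TZVP and 8.8 kcal/mol at ωB97M-V/def2-TZVP. We can also take these as shifts against the geometry's own level. For the other small basis, set against B3LYP-D3(BJ)/def2-SVP, B3LYP-D3(BJ)/6-31G(d)//B3LYP-D3(BJ)/def2-SVP moves the barrier, counted from the separated molecules, by 0.9 kcal/mol, which counts as about the same, both in electronic energy in the gas phase. For the range-separated functional, set against B3LYP-D3(BJ)/def2-SVP, ωB97X-D/def2-TZVP//B3LYP-D3(BJ)/def2-SVP raises the barrier, counted from the separated molecules, by 6.9 kcal/mol, both in electronic energy in the gas phase.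

That leaves the medium around the two molecules. How does the barrier respond to a continuum? We take acetonitrile to begin with: going from the gas phase to a conductor-like polarizable continuum model of acetonitrile at B3LYP-D3(BJ)/def2-SVP, in electronic energy, moves the barrier, counted from the separated molecules, by 1.0 kcal/mol, which counts as about the same. With the second model of the same solvent, going from the gas phase to the SMD (solvation model based on density) continuum model of acetonitrile at B3LYP-D3(BJ)/def2-SVP, in electronic energy, moves the barrier, counted from the separated molecules, by 0.2 kcal/mol, which counts as about the same. Then toluene: going from the gas phase to a conductor-like polarizable continuum model of toluene at B3LYP-D3(BJ)/def2-SVP, in electronic energy, moves the barrier, counted from the separated molecules, by 0.5 kcal/mol, which counts as about the same. And in the second toluene model, going from the gas phase to the SMD (solvation model based on density) continuum model of toluene at B3LYP-D3(BJ)/def2-SVP, in electronic energy, raises the barrier, counted from the separated molecules, by 1.2 kcal/mol.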